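`CO[C:8]1=[CH:5][C@H:3](C[Si](C)(C)C)[C:4]1=O`

The bonds at issue are C4-C3, C4-C8, C5-C3 and C8-C5, in the reaction drawn as `CO[C:8]1=[CH:5][C@H:3](C[Si](C)(C)C)[C:4]1=O>>CO[C:8](/[CH:5]=[CH:3]\C[Si](C)(C)C)=[C:4]=O`. As drawn, from left to right, this step is an electrocyclic ring opening of a cyclobutenone to a vinylketene.

The reactant is a four-membered ring made entirely of carbon, with one ketone carbonyl and one ring double bond. Read round the ring, the atoms are C4, the carbonyl carbon; C8, which carries a methoxy group; C5, which carries one hydrogen; and C3, which carries one hydrogen and a trimethylsilylmethyl group. C8 and C5 are the two ends of the ring double bond. C3 is the one saturated ring atom and the one stereocentre of the molecule, and it stands between C5 and C4. The silicon is outside the ring, joined to C3 through the methylene carbon.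

One bond breaks: C4-C3, the single bond between the carbonyl carbon and the stereocentre. C4-C8 rises to a double bond. C5-C3 rises to a double bond. C8-C5 drops to a single bond. Every bond to oxygen, silicon or hydrogen stays as drawn, and the methoxy group, the carbonyl oxygen and the silylmethyl chain pass unchanged into the product.

The product `CO[C:8](=[C:4]=O)/[CH:5]=[CH:3]\C[Si](C)(C)C` has no ring. Its new features are the ketene unit, in which C4 bears the oxygen and C8 through two double bonds, and the C5-C3 double bond, drawn with C8 and the methylene carbon cis across it. C3 is now an alkene carbon and bears one hydrogen and the silylmethyl chain.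

Geometries from B3LYP-D3(BJ)/def2-SVP; on them electronic energies in the gas phase, barriers from the reactant at its lowest located minimum. This step's barrier is 37.8 kcal/mol at M06-2X/def2-TZVP and 38.4 kcal/mol at ωB97M-V/def2-TZVP: it moves by +0.6 kcal/mol. Of its class 578 steps are computed alike: for them that move has a median of +0.8 kcal/mol, and eight of ten lie between +0.4 kcal/mol and +1.2 kcal/mol: this step lies inside that span. A next step of this class computed alike: its barrier at M06-2X/def2-TZVP plus the class's median, give or take 0.4 kcal/mol, is what to expect at ωB97M-V/def2-TZVP: it held in eight of ten or more of these steps. For this step the sum is 38.6 kcal/mol and the barrier at ωB97M-V/def2-TZVP 38.4 kcal/mol: 0.2 kcal/mol apart, within the allowance.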